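`[CH2:8]=[O+:1][O-:2].CC(=O)OC[CH:7]=[C:5](C)C>>CC(=O)OC[C@@H:7]1[O:2][O:1][CH2:8][C:5]1(C)C`

`[CH2:8]=[O+:1][O-:2].C[C:5](C)=[CH:7]C=O>>C[C:5]1(C)[CH2:8][O:1][O:2][C@@H:7]1C=O`

One class holds both reactions shown: taken from left to right as drawn, either one is a 1,3-dipolar cycloaddition of a carbonyl oxide to an alkene.

In both reactions the left-hand side holds the same carbonyl oxide, `[CH2:8]=[O+:1][O-:2]`, in which the methylene carbon C8 is double-bonded to O1, and O1, with a formal positive charge, carries O2, with a formal negative charge. Its partner in both is an alkene whose double bond joins C5, bearing two methyl groups, to C7, bearing one hydrogen. In the acetoxymethyl member that alkene is `CC(=O)OC[CH:7]=[C:5](C)C`; in the formyl member it is `C[C:5](C)=[CH:7]C=O`. The right-hand side of each reaction is a single molecule with a five-membered ring. Two bonds form, C8-C5 and O2-C7, and they close that ring, which runs C7, O2, O1, C8, C5. C8-O1 drops to a single bond, C5-C7 drops to a single bond, and the formal charges on O1 and O2 are gone. The one group that is changed stands on C7: acetoxymethyl in the acetoxymethyl member, attached through its methylene carbon, and formyl in the formyl member, attached through its carbonyl carbon. On the left-hand side it sits on C7 as an alkene carbon, on the right-hand side on C7 as a ring carbon: on both sides, on an atom whose bonds change.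

The same structures, those optimised at B3LYP-D3(BJ)/def2-SVP, are used at both levels; either member's reaction energy is a difference between the separate, relaxed molecules of the two sides: right-hand side less left-hand side; the reaction energies compared are electronic ones, for the gas phase; reaction energies are ranked with their signs, the more negative being the lower, and not ranked at 1.0 kcal/mol or less apart. Taken at M06-2X/def2-TZVP, the reaction energy is -69.2 kcal/mol in the acetoxymethyl member's case and -66.4 kcal/mol in the formyl member's; the acetoxymethyl member's reaction energy is the lower of the two, by 2.8 kcal/mol. At ωB97M-V/def2-TZVP the acetoxymethyl member shows a reaction energy of -69.1 kcal/mol, the formyl member one of -66.3 kcal/mol: a difference of 2.8 kcal/mol, and the acetoxymethyl member lies lower. Run the formyl member's reaction forwards and the acetoxymethyl member's backwards, on paper: the energy of that exchange is the formyl member's reaction energy less the acetoxymethyl member's. The step from M06-2X/def2-TZVP to ωB97M-V/def2-TZVP changes the reaction energy of the acetoxymethyl member by +0.1 kcal/mol and that of the formyl member by +0.1 kcal/mol; the difference is +2.8 kcal/mol both times: unchanged to the tenth. From 175 reactions of this class 196 pairs were formed and counted: by size, reaction energies shift by 0.3 kcal/mol in the median and differences change by 0.3 kcal/mol; eight in ten differences change by no more than 0.5 kcal/mol; of 128 pairs with a lower member at M06-2X/def2-TZVP, that member is still the lower at ωB97M-V/def2-TZVP in 121, the other one in none, and the call is too close in 7; the pairs counted for the class include this pair. If a pair is a new one of this class, carry the difference at M06-2X/def2-TZVP over unchanged; eight times out of ten the difference at ωB97M-V/def2-TZVP lies within 0.5 kcal/mol of that; the ranking is kept in 121 of 128 ranked pairs; in this class one reaction energy alone shifts no more than a difference changes: 0.3 kcal/mol against 0.3 kcal/mol in the median; the counts compare one setting with the other and give no verdict on either level. The rule holds exactly here: the difference is the same to the tenth at both settings; at M06-2X/def2-TZVP as at ωB97M-V/def2-TZVP, the lower reaction energy belongs to the acetoxymethyl member.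

How often such an estimate holds was counted on some computed cases of the class; for further cases it may hold less often.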